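I start with what is drawn. The ketene `O=[C:8]=[CH:1]Cl` carries a chlorine and a hydrogen on C1, and C1 is double-bonded to C8, which holds the ketene oxygen. The aldehyde `CCC[CH:3]=[O:2]` has a propyl group and a hydrogen on C3, and C3 is double-bonded to O2. That gives one group of note on each of the two carbons that will meet.

Now I commit to the connections. The drawn product joins C1 to C3 and joins C8 to O2. Two bonds form: C1-C3 and C8-O2. C1-C8 drops to a single bond, and C3-O2 drops to a single bond as well. The product is a lactone with a four-membered ring.

Here comes the fork. Both paths make the same two bonds, so they go by the name of their product. The trans lactone path is `O=[C:8]=[CH:1]Cl.CCC[CH:3]=[O:2]>>CCC[C@@H:3]1[C@@H:1](Cl)[C:8](=O)[O:2]1`, ending in `CCC[C@H]1OC(=O)[C@@H]1Cl`. The cis lactone path is `O=[C:8]=[CH:1]Cl.CCC[CH:3]=[O:2]>>CCC[C@@H:3]1[C@H:1](Cl)[C:8](=O)[O:2]1`, ending in `CCC[C@H]1OC(=O)[C@H]1Cl`. The chlorine and the propyl group stand trans in the first ring and cis in the second.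

What might the structures alone suggest for this fork? The forecaster pictured the groups on C1 and C3 coming into close contact during bond formation. The forecaster reasoned that the flexible propyl chain could avoid the chlorine in the trans approach. It reasoned that the chain would be forced close to the chlorine in the cis approach. The forecaster expected that the trans lactone path would have the lower barrier.

Barriers are counted from the separated molecules; unless something else is named they are given in electronic energy, in the gas phase, at ωB97M-V/def2-TZVP//B3LYP-D3(BJ)/def2-SVP. The blind forecast that the trans lactone path would have the lower barrier does not hold: the barrier in electronic energy above the separated molecules at ωB97M-V/def2-TZVP//B3LYP-D3(BJ)/def2-SVP in the gas phase on the cis lactone path, 17.4 kcal/mol, and that on the trans lactone path, 17.2 kcal/mol, are about the same.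

I write the two barriers as one gap. The barrier in electronic energy above the separated molecules at ωB97M-V/def2-TZVP//B3LYP-D3(BJ)/def2-SVP in the gas phase of the trans lactone path and that of the cis lactone path lie 0.2 kcal/mol apart, which counts as about the same. The trans lactone path and the cis lactone path lie too close to name a winner.

Next I turn to the product side of each path. I have two rings with the same atoms and two arrangements of the same groups. The reaction energy in electronic energy between the separate, relaxed molecules of the two sides at ωB97M-V/def2-TZVP//B3LYP-D3(BJ)/def2-SVP in the gas phase on the cis lactone path, -38.0 kcal/mol, and that on the trans lactone path, -38.2 kcal/mol, are about the same.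

Then the saddle points. Bond orders are Wiberg bond orders in the IAO basis and charges are IAO charges, at B3LYP-D3(BJ)/def2-SVP. With those two measures in hand, I ask where each path stands. The transition state is early in both paths. Now I look for what the two saddle points share. The two paths are about the same in the mean share of their change in bond order that the two forming bonds have made, the charge on C1 and the charge on C8, all at the transition state.

Three quantities remain, and I take them one at a time. I begin with the synchronicity. The synchronicity at the transition state of the cis lactone path, 0.79, is larger than that at the transition state of the trans lactone path, 0.70.

Then I go to the aldehyde carbon, the one with the propyl group. The charge on C3 at the transition state of the cis lactone path, 0.25 e, is more positive than that at the transition state of the trans lactone path, 0.22 e.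

Its neighbour, the aldehyde oxygen, is next. The charge on O2 at the transition state of the trans lactone path, -0.32 e, is more positive than that at the transition state of the cis lactone path, -0.38 e.

I take one more look at the two barriers. The barrier in electronic energy above the separated molecules at B3LYP-D3(BJ)/def2-SVP in the gas phase on the cis lactone path, 13.4 kcal/mol, and that on the trans lactone path, 12.9 kcal/mol, are about the same.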